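In `C/N=[C:8](\C)[C:4](C)(C)[C-:6]=[NH2+:9]>>C/N=[C:8](\C)[C:6]([NH2:9])=[C:4](C)C`, the bond to make is C6-C8 and the bond to break is C8-C4. A carbon-carbon bond forms, a carbon-carbon bond breaks, a carbon-carbon single bond becomes a double bond and a carbon-nitrogen double bond becomes a single bond: this pattern the step shares with the other members of its class, steps that start from one molecule, all from a public data set, all recomputed alike. Membership goes by the changing bonds and by which of them share an atom, not by what else the molecule bears; the largest member has 10 non-hydrogen atoms.

The reactant has C4 at its centre, a carbon with four carbon neighbours: two methyl groups, C8 and C6. C8 is the carbon of an imine group; it carries a methyl group of its own and a double bond to a nitrogen that bears another methyl group. C6 has two neighbours, C4 and N9, and no hydrogen. It is drawn with a formal negative charge and a double bond to N9, which carries two hydrogens and a formal positive charge. C6-N9 drops to a single bond, and C6-C4 rises to a double bond. At the saddle point, C4, C6 and C8 form a ring of three atoms, and N9 lies outside it. The product has no formal charges: C6 now bears an amino group made from N9, the imine carbon C8 and a double bond to C4, while C4 bears two methyl groups and that double bond.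

Electronic energies in the gas phase, barriers from the minimum at the reactant end of the path; both levels on geometries from B3LYP-D3(BJ)/def2-SVP. This step's barrier is 29.6 kcal/mol at M06-2X/def2-TZVP and 31.7 kcal/mol at ωB97M-V/def2-TZVP: it moves by +2.1 kcal/mol. Its class, 137 steps computed alike, has a median of +2.1 kcal/mol for that change, with eight of ten from +1.2 kcal/mol to +2.8 kcal/mol: this step lies inside that span. For a next step of this class computed alike, add the class's median to its barrier at M06-2X/def2-TZVP and allow 0.9 kcal/mol either way for the barrier at ωB97M-V/def2-TZVP: of the steps counted, eight of ten or more bear that out. If nothing is added, this step's barrier at M06-2X/def2-TZVP is 2.1 kcal/mol off the one at ωB97M-V/def2-TZVP; the class's median added gives a sum of 31.7 kcal/mol, 0.0 kcal/mol away: within the allowance. This step is itself among the 137 steps counted.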